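The forecaster had the drawn structures, the list of bonds that change, the level of theory, the medium and the question; it had no number of the calculation, and so no energy, length or bond order. The step as drawn is `Cc1ccc([N:5]=[N+:4]=[N-:8])cc1.[CH2:1]=[CH2:7]>>Cc1ccc([N:5]2[N:4]=[N:8][CH2:7][CH2:1]2)cc1`. The step drawn here, read from left to right, is a 1,3-dipolar cycloaddition of an azide to an alkene. Partner A is `Cc1ccc([N:5]=[N+:4]=[N-:8])cc1`, which bears N4, N5 and N8, and partner B is `[CH2:1]=[CH2:7]`, which bears C1 and C7.

The drawing of partner A shows a chain of three nitrogens. N5 carries the aryl ring, N4 stands in the middle with a formal positive charge, and N8 stands at the free end with a formal negative charge. The aryl ring bears a methyl group in the para position. In partner B, C1 and C7 are joined by a double bond. The drawn product holds a ring of five atoms: N5, N4, N8, C7 and C1. Two bonds form, N5-C1 and N8-C7, while C1-C7 drops to a single bond and N5-N4 drops to a single bond.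

The forecaster reasoned that azides are modest dipoles and that ethylene is an unactivated partner. It concluded that the barrier above the complex of the two partners should reflect that pairing. It thought that the aryl group on N5 would delocalize the charge of the azide and raise the barrier a little. The methyl group was thought to be too remote to matter much. The forecaster expected the two forming bonds to differ in length at the transition state. It argued that the aryl group should make N5 less ready to bond. It expected N5-C1 to be the longer of the pair and N8-C7 the shorter. The forecaster reasoned that these distances and a carbon-carbon double bond stretched only modestly would place the transition state midway between reactant and product. It concluded that the transition state would be central.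

In the calculation, the path runs in one stage. What are the distances across the two new contacts at the saddle point? The optimised structure has N5-C1 measuring 2.15 Å at the transition state. The forecast of 2.35 Å for N5-C1 is 0.20 Å longer than the calculated value. At the free end of the azide stands N8-C7 measuring 2.13 Å. The forecast of 2.15 Å for N8-C7 is 0.02 Å longer than the calculated value and counts as a hit. Set side by side, N5-C1 at the transition state, 2.15 Å, and N8-C7, 2.13 Å, are about the same. The closed ring has N5-C1 measuring 1.46 Å at the product end of the path and N8-C7 measuring 1.48 Å.

How far along the path does the saddle point lie? For this question, the bond orders are of Wiberg's kind, in the IAO basis and the charges are IAO charges, at B3LYP-D3(BJ)/def2-SVP. The two new contacts carry N5-C1 with a bond order of 0.32 at the transition state and N8-C7 with a bond order of 0.37. The bonds already present in the partners carry N5-N4 with a bond order of 1.40, C1-C7 with a bond order of 1.58 and N4-N8 with a bond order of 2.08. N5-C1 has made 33% of its change in bond order, and N8-C7 has made 38% of its change in bond order. The two forming bonds have made 35% of their change in bond order on average. The two new contacts also come with a synchronicity of 0.94 at the transition state. The blind forecast that the transition state would be central does not hold: this is an early transition state.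

Charge passes between the two molecules on the way to this point: partner B has given up 0.07 e of charge at the transition state, and partner A has taken up 0.07 e of charge at the transition state. On the alkene carbons, the calculated path has a charge of -0.27 e on C1 at the reactant end of the path beside a charge of -0.24 e on C1 at the transition state. The other carbon shows a charge of -0.28 e on C7 at the reactant end of the path beside a charge of -0.29 e on C7 at the transition state.

The energies remain. Unless the sentence names something else, read every energy as electronic energy at ωB97M-V/def2-TZVP on geometries from B3LYP-D3(BJ)/def2-SVP in the gas phase and every barrier as measured from the complex of the two partners. The frontier orbitals come first. Partner A has the HOMO of partner A at -6.2 eV at B3LYP-D3(BJ)/def2-SVP and the LUMO of partner A at -1.0 eV at B3LYP-D3(BJ)/def2-SVP. Partner B has the HOMO of partner B at -7.5 eV at B3LYP-D3(BJ)/def2-SVP and the LUMO of partner B at 0.1 eV at B3LYP-D3(BJ)/def2-SVP. Across the pair, the gap from the HOMO of partner A to the LUMO of partner B at B3LYP-D3(BJ)/def2-SVP, 6.3 eV, and the gap from the HOMO of partner B to the LUMO of partner A at B3LYP-D3(BJ)/def2-SVP, 6.5 eV, are about the same.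

What does it cost to bring the two molecules into the shape of the saddle point? The azide needs 21.2 kcal/mol of electronic energy to distort partner A into its transition-state shape at B3LYP-D3(BJ)/def2-SVP in the gas phase. The alkene needs 5.4 kcal/mol of electronic energy to distort partner B into its transition-state shape at B3LYP-D3(BJ)/def2-SVP in the gas phase. In direct comparison, the electronic distortion energy of partner B at B3LYP-D3(BJ)/def2-SVP in the gas phase, 5.4 kcal/mol, is smaller than that of partner A, 21.2 kcal/mol. Against these costs stands an electronic interaction energy of -13.4 kcal/mol between the two distorted partners at the transition state at B3LYP-D3(BJ)/def2-SVP in the gas phase. The 21.2 kcal/mol of electronic energy to distort partner A, the 5.4 kcal/mol of electronic energy to distort partner B and the electronic interaction energy of -13.4 kcal/mol between them add up to the barrier of 13.2 kcal/mol in electronic energy above the separated molecules at B3LYP-D3(BJ)/def2-SVP in the gas phase.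

The closed ring lies at the far end of the path, with a reaction energy of -28.0 kcal/mol between the minima at the two ends of the path, in electronic energy at ωB97M-V/def2-TZVP//B3LYP-D3(BJ)/def2-SVP in the gas phase. For the climb out of the complex, the calculation arrives at a barrier that comes to 22.1 kcal/mol above the complex of the two partners, in electronic energy at ωB97M-V/def2-TZVP//B3LYP-D3(BJ)/def2-SVP in the gas phase. The blind forecast of 18.0 kcal/mol for the barrier in electronic energy above the complex of the two partners at ωB97M-V/def2-TZVP//B3LYP-D3(BJ)/def2-SVP in the gas phase lies 4.1 kcal/mol under the calculated value.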